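The forecaster could see the drawn structures, the list of bonds that change, and the method to be used. It could see no energy, no distance and no bond order. The starting material is `[H]/N=[C:3](\[CH:4]=C)[CH:2](C)[CH:1]=O`. C3 is the imine carbon; it carries the vinyl group through C4 and is joined to C2. C2 bears a methyl group and the aldehyde carbon C1. The products are `C[CH:2]=[C:3]=N` and `C=[CH:4][CH:1]=O`. Reading one side against the other, C2-C1 breaks, C3-C4 breaks, and C1-C4 forms, which joins the aldehyde carbon to the vinyl group. C2-C3 rises to a double bond in the nitrogen-bearing fragment. The reacting atoms C1, C2, C3 and C4 make a ring of four atoms at the transition state, with the nitrogen and the oxygen standing outside that ring.

From that ring the forecaster reasoned toward the barrier. It thought that a four-atom array of this kind would get no help from a wider loop or from a lone pair placed inside the ring. The barrier should therefore be high, in the forecaster's view. The forecaster judged the products to be costly in energy next to the starting material, and it expected the step to run against the energy. The forecaster concluded that such a step should have a late transition state. Both breaking bonds were expected to be strongly stretched at the saddle point. The forecaster pictured the departure of C1 from C2 as the more advanced of the two breakages, so it expected C2-C1 to be somewhat the longer of the two.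

Now to what the calculation holds, beginning with geometry. The optimised starting material has C2-C1 measuring 1.52 Å at the reactant end of the path and C3-C4 measuring 1.48 Å, both ordinary single bonds between carbons as drawn. At the saddle point the bond from the saturated carbon to the aldehyde carbon appears as C2-C1 measuring 1.66 Å at the transition state. On this distance, the forecast of 2.15 Å for C2-C1 is 0.49 Å longer than the calculated value. The bond that holds the vinyl group to the imine carbon comes out as C3-C4 measuring 2.08 Å. The forecast of 2.05 Å for C3-C4 is 0.03 Å shorter than the calculated value and counts as a hit. The new bond is found as C1-C4 measuring 1.69 Å, and in the finished enal it is C1-C4 measuring 1.48 Å at the product end of the path. The saddle point carries a single imaginary frequency of 705i cm-1, and of the stretching of the three forming and breaking bonds in the imaginary mode, C3-C4 makes up 53%.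

Distances are one gauge of how far each bond has come; bond orders are another. A word on terms: by bond order is meant the Wiberg bond order in the IAO basis, by charge the IAO charge, at B3LYP-D3(BJ)/def2-SVP. The structure at the top of the path shows C2-C1 with a bond order of 0.75 at the transition state and C3-C4 with a bond order of 0.30. Counted as progress, C3-C4 has made 72% of its change in bond order, while C2-C1 has made 22% of its change in bond order. The forecast that C2-C1 would be the longer and more advanced of the breaking bonds does not hold. For the new bond, C1-C4 has made 69% of its change in bond order. As for the sequence of events, along the path C2-C1 lags behind C3-C4, and along the path the bonds change in one stage. Over the set, on average the three forming and breaking bonds stand at 54% of their change in bond order at the transition state. Concerning where the saddle point sits between the two ends, the blind forecast that the transition state would be late does not hold: the saddle point is central.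

That leaves the energies, and a convention is needed for them: energies are given in electronic energy at ωB97M-V/def2-TZVP//B3LYP-D3(BJ)/def2-SVP in the gas phase, unless something else is named, and a barrier is counted from the minimum at the reactant end of the path. The fragmentation has a reaction energy in electronic energy between the minima at the two ends of the path at ωB97M-V/def2-TZVP//B3LYP-D3(BJ)/def2-SVP in the gas phase that comes to 26.8 kcal/mol. The climb to the four-atom ring is a barrier of 85.7 kcal/mol in electronic energy above the minimum at the reactant end of the path at ωB97M-V/def2-TZVP//B3LYP-D3(BJ)/def2-SVP in the gas phase. For that height, the blind forecast of 58.0 kcal/mol for the barrier in electronic energy above the minimum at the reactant end of the path at ωB97M-V/def2-TZVP//B3LYP-D3(BJ)/def2-SVP in the gas phase lies 27.7 kcal/mol under the calculated value.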